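`CC[N+:5](=[CH2:7])[O-:4].N#CC[CH:3]=[CH2:2]>>CC[N:5]1[CH2:7][CH2:2][C@H:3](CC#N)[O:4]1`

`C1CC1[N+:5](=[CH2:7])[O-:4].N#CC[CH:3]=[CH2:2]>>N#CC[C@H:3]1[O:4][N:5](C2CC2)[CH2:7][CH2:2]1`

Taken from left to right as drawn, each of the two reactions is a 1,3-dipolar cycloaddition of a nitrone to an alkene.

The single change between the two reactions is the group on N5: the ethyl member has an ethyl group there, the cyclopropyl member a cyclopropyl group. Two molecules stand on the left-hand side of each member. One is the nitrone, in which N5 carries a formal positive charge, a double bond to the methylene carbon C7 and a single bond to O4, and O4 carries a formal negative charge. The other, in both members, is an alkene: the terminal carbon C2 is doubly bonded to C3, and C3 bears a cyanomethyl group. One molecule stands on the right-hand side of each member: a five-membered ring running N5, C7, C2, C3, O4 and back to N5, with no formal charges. Two bonds are new there: C7-C2 forms and O4-C3 forms. No bond is gone as drawn: C7-N5 drops to a single bond, and C2-C3 drops to a single bond. On both sides of each member the changed group stands directly on N5, an atom whose bonds change, and N5 lies between that group and C7 and O4, which are atoms of the new bonds.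

Right-hand side less left-hand side, taken between the separate, relaxed molecules of the two sides: that is either member's reaction energy; the reaction energies compared are electronic ones, for the gas phase; which member has the lower, that is the more negative, reaction energy is said only for differences above 1.0 kcal/mol; the four numbers rest on the structures optimised at B3LYP-D3(BJ)/def2-SVP.

At B3LYP-D3(BJ)/def2-SVP the ethyl member shows a reaction energy of -33.5 kcal/mol, the cyclopropyl member one of -33.7 kcal/mol: too close to call, the difference being 0.2 kcal/mol.

The ethyl member has a reaction energy of -26.4 kcal/mol at B3LYP-D3(BJ)/def2-TZVP, the cyclopropyl member one of -27.5 kcal/mol: the cyclopropyl member is lower in reaction energy by 1.1 kcal/mol.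

Run the cyclopropyl member's reaction forwards and the ethyl member's backwards, on paper: the energy of that exchange is the cyclopropyl member's reaction energy less the ethyl member's.

On going from B3LYP-D3(BJ)/def2-SVP to B3LYP-D3(BJ)/def2-TZVP the reaction energy of the ethyl member shifts by +7.1 kcal/mol, the one of the cyclopropyl member by +6.2 kcal/mol; that takes the difference from -0.2 kcal/mol to -1.1 kcal/mol: a change of 0.9 kcal/mol.

For this class the count runs over 286 pairs, which draw on 353 reactions: this change of level shifts a reaction energy by 7.1 kcal/mol and the difference within a pair by 0.6 kcal/mol, median sizes; in eight pairs out of ten the difference changes by at most 1.1 kcal/mol; for the 195 pairs that can be ranked at B3LYP-D3(BJ)/def2-SVP, the ranking at B3LYP-D3(BJ)/def2-TZVP is the same in 176, reversed in none and too close to call in 19; this pair is one of the pairs counted for the class.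

Looking ahead to the next pair of this class, the difference at B3LYP-D3(BJ)/def2-SVP serves as the estimate at B3LYP-D3(BJ)/def2-TZVP, to within 1.1 kcal/mol eight times out of ten; the ranking is kept in 176 of 195 ranked pairs; a difference changes by 0.6 kcal/mol in the median, a reaction energy on its own shifts by 7.1 kcal/mol: at least twice as much; the accuracy of either level is not what these counts test.

In this pair the difference changes by 0.9 kcal/mol, within the rule's 1.1 kcal/mol; the call is too close at B3LYP-D3(BJ)/def2-SVP; at B3LYP-D3(BJ)/def2-TZVP the lower reaction energy belongs to the cyclopropyl member.

How often such an estimate holds was counted on some computed cases of the class; for further cases it may hold less often.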